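Two bonds have to be made in `Br[C:6]#[N+:5][O-:4].c1coc([C:3]2=[CH:9]CCC2)c1>>Br[C:6]1=[N:5][O:4][C@:3]2(c3ccco3)CCC[C@H:9]12`: C6-C9 and O4-C3. Nothing is drawn as breaking outright, and C9-C3 drops to a single bond.

As drawn, from left to right, this step is a 1,3-dipolar cycloaddition of a nitrile oxide to an alkene.

The left-hand molecule is `Br[C:6]#[N+:5][O-:4]`, a chain C6, N5, O4 with a bromine on C6. C6 and N5 are joined by a triple bond, N5 carries the formal positive charge and O4 the formal negative charge. The right-hand molecule is `c1coc([C:3]2=[CH:9]CCC2)c1`, a cyclopentene with a furan ring on it. Its double bond is C9-C3; C3 carries the furan ring and C9 a hydrogen. The ends of the chain meet the ends of that double bond: C6 goes to C9, and O4 goes to C3. C9 gains a bond to C6 and keeps its hydrogen. C3 gains a bond to O4 and keeps the furan ring. N5 makes no new bond. In the drawn product C6 and N5 are joined by a double bond, the bromine is still on C6, and C6, N5, O4, C3 and C9 make up one new ring, fused to the carbocycle at C3 and C9. Both C3 and C9 are stereocentres there.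

Conventions for these notes: unless something else is named, barriers are counted from the complex of the two partners and given in electronic energy, in the gas phase, at B3LYP-D3(BJ)/def2-SVP. Also, charges are IAO charges and bond orders are Wiberg bond orders in the IAO basis.

Two distances to follow along the path: C6-C9 and O4-C3. 3% into the stretch of the path in which the bonds change, the electronic energy at B3LYP-D3(BJ)/def2-SVP in the gas phase stands at 8.1 kcal/mol above the complex of the two partners; C6-C9 is 2.51 Å long (bond order 0.08), O4-C3 is 2.80 Å long (0.04).

How high is the barrier on the way to C6-C9 and O4-C3? The calculation gives a 10.6 kcal/mol barrier at B3LYP-D3(BJ)/def2-SVP in the gas phase, in electronic energy, above the complex of the two partners. Beside it stands a 14.5 kcal/mol barrier at ωB97M-V/def2-TZVP//B3LYP-D3(BJ)/def2-SVP in the gas phase, in electronic energy, above the complex of the two partners.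

Where on the path of C6-C9 and O4-C3 does the transition state lie? The transition state is reached at 19% of the stretch of the path in which the bonds change. Then the other measure of position: judged by how far the bond changes have come at the transition state, 19% on average (under 40% early, over 60% late), the transition state is early; the per cent of the stretch says where it lies on the way, which is another measure.

Do C6-C9 and O4-C3 change together or one after the other? Along the path C6-C9 changes before O4-C3. C6-C9 has made half of its change by 32% of the stretch of the path in which the bonds change. O4-C3 has made half of its change by 64% of that stretch.

Now look again at C6 and C9, and at O4 and C3. 51% into the stretch of the path in which the bonds change, the electronic energy at B3LYP-D3(BJ)/def2-SVP in the gas phase stands at 5.4 kcal/mol below the complex of the two partners; C6-C9 is 1.73 Å long (bond order 0.81), O4-C3 is 2.39 Å long (0.34).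

Note that the point at 51% of that stretch is not the path's end: its energy stands 35.8 kcal/mol above the minimum at the product end of the path. Over the step as drawn, the calculation finds a -41.2 kcal/mol reaction energy at B3LYP-D3(BJ)/def2-SVP in the gas phase, in electronic energy, between the minima at the two ends of the path. For steps of this kind the more reliable ωB97M-V/def2-TZVP puts the reaction energy about 10 kcal/mol lower than B3LYP-D3(BJ)/def2-SVP does, which would make it about -51 kcal/mol for this step.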